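We put the step on the board, `CN(C)C(=O)c1ccc([C:6]2=[CH:4][C:10](=[O:3])[C:7](=[O:2])[O:9]2)cc1>>CN(C)C(=O)c1ccc([C:6]([CH:4]=[C:10]=[O:3])=[O:9])cc1.[C-:7]#[O+:2]`, and we start where the forecaster started. The forecaster pictured C7 leaving the ring together with O2 as carbon monoxide. It pictured the four remaining ring atoms opening into a chain, with a ketene at C10 and an aryl ketone at C6. The step drawn here, read from left to right, is a loss of carbon monoxide from a furan-2,3-dione to an alpha-oxoketene.

Let us read the drawing slowly. The ring has five atoms: C6, C4, C10, C7 and O9. C7 carries O2, C10 carries O3, and C6 carries the aryl ring with its dimethylamide group in the para position. Two bonds break, O9-C7 and C7-C10, and both of them belong to C7.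

The forecaster argued that the two cleavages would run unevenly. The forecaster thought C7-C10 inherently weak, because two polar carbonyl groups should repel each other across it. The forecaster reasoned that the ketene developing at C10 would be stabilised by conjugation into O3, and it concluded that C7-C10 should be largely broken at the transition state. The forecaster expected O9-C7 to keep partial ester character. It judged that the lone pair on O9 would stay delocalised toward C7 for as long as possible, and that this bond would break late. The forecaster guessed a length for each bond at the transition state, with C7-C10 expected to be the longer one. The forecaster inferred a barrier from the moderate heating that this ring opening should need. The forecaster assumed an electronically uphill reaction with one bond nearly gone and the other only stretched. It concluded that the transition state should be central.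

Now we turn to the calculation, taking one item at a time, and we begin with the lengths of the two breaking bonds. The calculation takes us from O9-C7 at 1.39 Å at the reactant end of the path to O9-C7 at 2.07 Å at the transition state. The forecast of 1.60 Å for O9-C7 is 0.47 Å shorter than the calculated value.

Turning to the bond between the two carbonyl carbons, the optimised structures have C7-C10 at 1.56 Å at the reactant end of the path and C7-C10 at 2.08 Å at the transition state. As for this distance, the forecast of 2.00 Å for C7-C10 is 0.08 Å shorter than the calculated value and counts as a hit.

Next we ask how high the climb is. The level is ωB97M-V/def2-TZVP//B3LYP-D3(BJ)/def2-SVP in the gas phase and the energies are given in electronic energy, unless something else is named; a barrier is counted from the minimum at the reactant end of the path. The path from the ring to the saddle point comes out with a 28.0 kcal/mol barrier in electronic energy above the minimum at the reactant end of the path at ωB97M-V/def2-TZVP//B3LYP-D3(BJ)/def2-SVP in the gas phase. The blind forecast of 32.0 kcal/mol for the barrier in electronic energy above the minimum at the reactant end of the path at ωB97M-V/def2-TZVP//B3LYP-D3(BJ)/def2-SVP in the gas phase lies 4.0 kcal/mol over the calculated value.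

For the step from end to end we write down a 12.2 kcal/mol reaction energy in electronic energy between the minima at the two ends of the path at ωB97M-V/def2-TZVP//B3LYP-D3(BJ)/def2-SVP in the gas phase.

We come to the look of the saddle point, and the board needs one convention for that. Charges are IAO charges and bond orders are Wiberg bond orders in the IAO basis, at B3LYP-D3(BJ)/def2-SVP. The two breaking bonds carry an O9-C7 bond order of 0.25 at the transition state and a C7-C10 bond order of 0.36. Along the opening chain we read an O9-C6 bond order of 1.55, a C4-C6 bond order of 1.20 and a C10-C4 bond order of 1.45. The carbonyl bonds at C7 and C10 show a C7-O2 bond order of 2.39 and a C10-O3 bond order of 1.95. On the departing carbon we note a charge of 0.47 e on C7 at the reactant end of the path and a charge of 0.27 e on C7 at the transition state.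

How far have the breaking bonds come? O9-C7 has covered 76% of the way to its product bond order, and C7-C10 has covered 59% of the way to its product bond order. O9-C7 is further along than C7-C10 at the transition state. The blind forecast that C7-C10 would break ahead of O9-C7 does not hold. On average the two breaking bonds stand at 67% of their change in bond order at the transition state. The blind forecast that the transition state would be central does not hold: the saddle point is late.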